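In `CC(C)OC(=O)[CH:10]=[CH2:5].C[C:1](=[O:2])[O:4][OH:3]>>CC(C)OC(=O)[C@@H:10]1[CH2:5][O:3]1.C[C:1]([OH:2])=[O:4]`, three bonds have to be made and two broken: C5-O3, C10-O3 and H3-O2 form, while O3-O4 and O3-H3 break. The step drawn here, read from left to right, is an epoxidation of an alkene by a peracid (the Prilezhaev reaction). The alkene is isopropyl acrylate, `[CH2:5]=[CH:10]C(=O)OC(C)C`. Its carbon-carbon double bond joins C5, a terminal methylene carbon bearing two hydrogens, to C10, which bears one hydrogen and the ester group. The carbonyl carbon of that ester is attached directly to C10, and the ester's single-bonded oxygen carries the isopropyl group. The oxidant is peracetic acid, `C[C:1](=[O:2])[O:4][OH:3]`. Its C1 is a carbonyl carbon bearing a methyl group, the doubly bonded O2 and the singly bonded O4. O4 is joined to O3, and O3 carries H3, which gives the peracid a chain of atoms O2, C1, O4, O3, H3 that ends at the hydrogen. O3 is the atom handed over to the alkene: its bonds to O4 and H3 are lost, and new bonds to C5 and C10 replace them. H3 passes to O2, the carbonyl oxygen of the same molecule. Within that chain, C1-O2 drops to a single bond and O4-C1 rises to a double bond. C5-C10 drops to a single bond in the same step. In the transition state of this step, the ester's carbonyl group is s-cis to the reacting C5-C10 double bond. What is new in `CC(C)OC(=O)[C@@H:10]1[CH2:5][O:3]1` is a three-membered ring of C5, C10 and O3, an epoxide with the ester group on C10, drawn with one configuration at that carbon. The second product is acetic acid, `C[C:1](=[O:4])[OH:2]`, in which O2 bears the former H3 and O4 is the carbonyl oxygen. On geometries from B3LYP-D3(BJ)/def2-SVP throughout: electronic energies in the gas phase, with barriers from the separated molecules. At M06-2X/def2-TZVP this step's barrier is 31.8 kcal/mol, at ωB97M-V/def2-TZVP 28.0 kcal/mol: a move by -3.8 kcal/mol. In its class, 149 steps computed alike, the same change comes to -3.9 kcal/mol in the median and to between -4.4 kcal/mol and -3.1 kcal/mol in eight of ten: this step lies inside that span. A next step of this class computed alike: its barrier at M06-2X/def2-TZVP plus the class's median, give or take 0.8 kcal/mol, is what to expect at ωB97M-V/def2-TZVP: it held in eight of ten or more of these steps. On this step itself 31.8 kcal/mol with the median added gives 27.9 kcal/mol, 0.1 kcal/mol from the 28.0 kcal/mol at ωB97M-V/def2-TZVP: within that allowance.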